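Look at what the forecaster had on the desk: the two structures, the bonds that change, the level and the medium. It had no energy, no length and no charge from any calculation. You start from the same place, so here is the step as drawn: `CC[N+:2](=[CH2:6])[O-:8].Clc1ccc([C:5]#[CH:9])cc1>>CC[N:2]1[CH2:6][C:5](c2ccc(Cl)cc2)=[CH:9][O:8]1`.

As drawn, from left to right, this step is a 1,3-dipolar cycloaddition of a nitrone to an alkyne.

Partner A is `[CH2:6]=[N+:2]([O-:8])CC`, which bears N2, C6 and O8, and partner B is `[CH:9]#[C:5]c1ccc(Cl)cc1`, which bears C5 and C9. Read partner A with care. N2 carries an ethyl group and a formal positive charge, O8 carries a formal negative charge, and C6 is a methylene end joined to N2 by a double bond. Partner B is a terminal alkyne: C9 carries a hydrogen and C5 carries the para-chlorophenyl ring. What has to happen? Two bonds form, C6-C5 and O8-C9, and a ring of five atoms closes through N2, C6, C5, C9 and O8. C6-N2 drops to a single bond. In the product as drawn, C5 and C9 are joined by a double bond.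

What did the forecaster make of all this? The forecaster mistook C6 for the stronger nucleophile of the two ends of the dipole (in a nitrone that is the oxygen), and reasoned that C5 would be the better acceptor. The forecaster expected C6-C5 to be the shorter of the two forming distances at the transition state. The forecaster concluded that both forming bonds should still be long at an early transition state. A fairly exergonic ring formation would go with such an early saddle point. And how high should the climb be? The forecaster reasoned that the linear alkyne would have to bend and the dipole would have to reorganise. It argued that bringing two molecules together would cost entropy as well. From those costs it guessed a figure for the barrier.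

Now take the calculation, one item at a time, beginning with the two new contacts. The optimised structure has a C6-C5 distance of 2.24 Å at the transition state; the forecast of 2.20 Å for C6-C5 turned out 0.04 Å too short, which counts as a hit. The other new contact comes in with an O8-C9 distance of 1.99 Å: the forecast of 2.40 Å for O8-C9 turned out 0.41 Å too long. The guess that C6-C5 would be the shorter of the two forming distances did not hold. For scale, the finished ring has a C6-C5 distance of 1.51 Å at the product end of the path and an O8-C9 distance of 1.35 Å.

A second yardstick comes next: bond orders are Wiberg bond orders in the IAO basis and charges are IAO charges, at B3LYP-D3(BJ)/def2-SVP. The computed structure carries C6-C5 with a bond order of 0.31 at the transition state and O8-C9 with a bond order of 0.38. Alongside them come C6-N2 with a bond order of 1.42, C5-C9 with a bond order of 2.42 and N2-O8 with a bond order of 1.20. How much of the road is that? C6-C5 has covered 31% of the way to its product bond order, and O8-C9 has covered 34% of the way to its product bond order. On average the two forming bonds stand at 32% of their change in bond order. So where on the path does the saddle point stand?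

The blind forecast that the transition state would be early holds: the transition state is early. Look next at the balance of the two new bonds. The calculation has a synchronicity of 0.95 at the transition state, and at the transition state, O8-C9 and C6-C5 are about equally far along. What about the path as a whole? The path has a single stage, and along the path O8-C9 and C6-C5 change together.

Which way does charge move between the partners? Partner A has given up 0.08 e of charge at the transition state, and partner B has taken up 0.08 e of charge at the transition state.

Now we come to the energies. What follows is free energy (harmonic, 1 atm) at ωB97M-V/def2-TZVP on geometries from B3LYP-D3(BJ)/def2-SVP in the gas phase, with each barrier counted from the separated molecules, wherever nothing else is named. Begin with the frontier orbitals of the two partners. The gap from the HOMO of partner A to the LUMO of partner B at B3LYP-D3(BJ)/def2-SVP, 4.8 eV, is smaller than the gap from the HOMO of partner B to the LUMO of partner A at B3LYP-D3(BJ)/def2-SVP, 5.9 eV.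

What does it cost to bring each partner into the shape it has at the saddle point? The electronic distortion energy of partner A at B3LYP-D3(BJ)/def2-SVP in the gas phase, 12.1 kcal/mol, and that of partner B, 11.1 kcal/mol, are about the same. Against that cost stands an electronic interaction energy of -13.7 kcal/mol between the two distorted partners at the transition state at B3LYP-D3(BJ)/def2-SVP in the gas phase.

Where does the path end? The step runs to a -32.8 kcal/mol reaction energy in free energy (harmonic, 1 atm) between the separate, relaxed molecules of the two sides at ωB97M-V/def2-TZVP//B3LYP-D3(BJ)/def2-SVP in the gas phase.

And the climb itself, the question you have been waiting for? The bare electronic figure is a 9.4 kcal/mol barrier in electronic energy above the separated molecules at B3LYP-D3(BJ)/def2-SVP in the gas phase. The climb in full comes out as a 26.7 kcal/mol barrier in free energy (harmonic, 1 atm) above the separated molecules at ωB97M-V/def2-TZVP//B3LYP-D3(BJ)/def2-SVP in the gas phase. The blind forecast of 22.0 kcal/mol for the barrier in free energy (harmonic, 1 atm) above the separated molecules at ωB97M-V/def2-TZVP//B3LYP-D3(BJ)/def2-SVP in the gas phase turned out 4.7 kcal/mol too low.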